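`[H]/N=[CH:4]\[O:8]/[CH:2]=[CH:7]/C`

A barrier always comes in some kind of energy, so for a step like this one, how far apart do two kinds lie, which way, and what margin do I keep on the next step?

The ring of atoms in which the bonds change holds four atoms at the saddle point, C4, O8, C2 and C7, in the reaction `[H]/N=[CH:4]\[O:8]/[CH:2]=[CH:7]/C>>[H]/N=[CH:4]\[CH:7](C)[CH:2]=[O:8]`. The steps classed with this one are steps that start from one molecule, taken from a public data set and computed anew; they share one pattern of bonds with it: a carbon-carbon bond forms, a carbon-oxygen bond breaks, a carbon-oxygen single bond becomes a double bond and a carbon-carbon double bond becomes a single bond. The class takes in which changing bonds share an atom and leaves out all else in a structure; in size the members go up to 10 non-hydrogen atoms.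

Let us read the reactant along its open chain of six non-hydrogen atoms. The nitrogen bears one hydrogen and a double bond to C4. C4 carries a hydrogen of its own and a single bond to O8, the oxygen that links it to C2. C2 bears one hydrogen and a double bond to C7, and C7 holds one hydrogen and the methyl group. The reactant has no ring and no formal charge. The two atoms of the new bond, C4 and C7, stand three bonds apart in it, along the path through O8 and C2.

In the step, C4-C7 forms and C4-O8 breaks. C2-O8 rises to a double bond, and C2-C7 drops to a single bond. New in the product is an aldehyde group, made of C2 with its hydrogen and O8. C7 now bears a hydrogen, the methyl group, C2 and C4.

The two barriers are taken from the minimum at the reactant end of the path; one level serves throughout, B3LYP-D3(BJ)/def2-SVP, for geometries and harmonic frequencies too; free energies are for an ideal gas at 1 atm, 298.15 K; in this class one molecule passes through the saddle point. To reach a free energy of activation the electronic barrier is corrected for zero-point energy, for thermal enthalpy and, through minus the temperature times its change, for entropy. The electronic barrier of this step, 61.1 kcal/mol, becomes 58.7 kcal/mol in free energy: the correction amounts to -2.4 kcal/mol. -1.8 kcal/mol is the median correction over 79 of the class's steps, and -3.5 kcal/mol to -0.3 kcal/mol holds four in five of them; the step told here lies inside that range. With only the electronic barrier of a further step in hand: take off 1.8 kcal/mol, keep 1.7 kcal/mol as margin; at least four of five counted steps lay inside. Checked on this step itself: 59.3 kcal/mol from the rule, 58.7 kcal/mol from the calculation, a distance of 0.6 kcal/mol, inside the margin.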